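On seeing the structures, the forecaster thought of a saturated carbon that would have to change partners. What can be read off the drawing itself? In the reactant `C[C@H:9](O)[C:3](=O)[N:1]=[C:2](N)N`, C9 carries a methyl group and a hydroxyl group and is bonded to the carbonyl carbon C3; N1 stands between C3 and C2, and C2 bears two amino groups. In the product `C[C@H:9](O)[C:2](N)(N)[N:1]=[C:3]=O`, C9 is bonded to C2. So C9-C2 forms and C9-C3 breaks, and the four reacting atoms close a ring of four at the saddle point.

What would have to be known to guess the height of the barrier? The forecaster reasoned that the reactant spreads its electrons over carbonyl, nitrogen and amino groups, and that the product would have nothing of the kind. It expected the product to lie above the reactant. The forecaster pictured C9 bridging both carbons over N1, and it thought a saturated carbon would have no good orbital for that. In the forecaster's view the hydroxyl and methyl groups would help somewhat by supporting positive charge on C9. The forecaster argued that the two amino groups should make C2 unwilling to accept a new bond. The barrier was expected to be of the kind that goes with forced alkyl shifts. Since the product was expected to be high in energy, the forecaster concluded that the transition state should be late, that C9-C2 should be rather short there, and that C9-C3 should be stretched beyond a normal single bond.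

Whose numbers come next, and of what kind?

The RGD1 data set gives the saddle point and the energies: electronic energies at B3LYP-D3/TZVP in the gas phase, each side as the set optimised it. Ours, on the set's geometries, are the bond orders (Wiberg, IAO basis) and the IAO charges, at B3LYP-D3(BJ)/def2-SVP. The set assigned the saddle point to this reaction with a trained classifier, and it reports no path followed from it at a DFT level.

How long are the two bonds to C9 at the saddle point? The calculation gives lengths of 2.32 Å for C9-C2 and 2.29 Å for C9-C3 at the transition state. How much bonding is there in each? The calculation gives C9-C2 with a bond order of 0.26 and C9-C3 with a bond order of 0.26. On the share of change in each: C9-C2 has made 28% of its change in bond order, and C9-C3 has made 72% of its change in bond order. On the two as a pair: on average the two forming and breaking bonds stand at 50% of their change in bond order. What of the migrating carbon's charge? The calculation puts a charge of -0.16 e on C9. By this measure, the forecaster's guess of positive charge on C9 does not hold.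

How high is the climb? The calculation gives a 72.9 kcal/mol barrier above the reactant. Where does the product stand? The calculation gives a reaction energy of 18.2 kcal/mol. For the way back it gives a reverse barrier of 54.7 kcal/mol above the product.

Now the verdicts, item by item. On the forming bond: the blind forecast of 1.95 Å for C9-C2 at the transition state is 0.37 Å shorter than the calculated value. On the breaking bond: the forecast of 2.15 Å for C9-C3 is 0.14 Å shorter than the calculated value and counts as a hit. On the place of the saddle point: the blind forecast that the transition state would be late does not hold: the saddle point is central. On the height: the blind forecast of 62.0 kcal/mol for the barrier lies 10.9 kcal/mol under the calculated value.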